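On one partner, `[O-:4][S+:2]=[C:1](C1CC1)C1CC1`, C1 carries two cyclopropyl groups and is doubly bonded to S2, and S2 carries O4, drawn with a negative charge against the positive charge on S2. On the other partner, `C[C:6]#[C:7]Br`, the triple bond joins C6, which bears a methyl group, to C7, which bears bromine. That much can be trusted before any calculation. What remains open is how these ends meet. C1 and O4 each take up a new bond, and each alkyne carbon has to find one of them. Two pairings exist.

One fork, the bromo-bearing carbon at carbon path, runs `C1CC1[C:1](C1CC1)=[S+:2][O-:4].C[C:6]#[C:7]Br>>C[C:6]1=[C:7](Br)[C:1](C2CC2)(C2CC2)[S:2][O:4]1`. Here C1-C7 and O4-C6 form. The other fork, the bromo-bearing carbon at oxygen path, runs `C1CC1[C:1](C1CC1)=[S+:2][O-:4].C[C:6]#[C:7]Br>>C[C:6]1=[C:7](Br)[O:4][S:2][C:1]1(C1CC1)C1CC1`. There C1-C6 and O4-C7 form. Both products hold a five-membered ring made of C1, S2, O4 and the two alkyne carbons. In both, C1-S2 drops to a single bond and C6-C7 drops to a double bond.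

What could the drawings alone say about the choice between these forks? From them one would expect two opposing influences. The forecaster reasoned that the two cyclopropyl groups would make C1 the soft, nucleophilic end of its partner. It reasoned that bromine would polarise the triple bond and make C7 the electrophilic site. Electronics alone should pair C1 with C7. The forecaster judged that this pull would be weak. The forecaster argued that size would count for more here. Bromine should cost more repulsion than methyl when brought up to C1 with its two cyclopropyl groups. The forecaster thought that O4 would take the bromo-bearing carbon easily. The forecaster expected that the bromo-bearing carbon at oxygen path would have the lower barrier, and it guessed a size for the gap between the two.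

What follows is electronic energy at ωB97M-V/def2-TZVP on geometries from B3LYP-D3(BJ)/def2-SVP in the gas phase wherever nothing else is named, with each barrier counted from the separated molecules. On the order of the two barriers, the blind forecast that the bromo-bearing carbon at oxygen path would have the lower barrier does not hold: the barrier in electronic energy above the separated molecules at ωB97M-V/def2-TZVP//B3LYP-D3(BJ)/def2-SVP in the gas phase on the bromo-bearing carbon at oxygen path, 27.0 kcal/mol, is higher than that on the bromo-bearing carbon at carbon path, 22.6 kcal/mol.

How wide is the separation? The barrier in electronic energy above the separated molecules at ωB97M-V/def2-TZVP//B3LYP-D3(BJ)/def2-SVP in the gas phase of the bromo-bearing carbon at oxygen path lies 4.4 kcal/mol above that of the bromo-bearing carbon at carbon path. Taking the two barriers side by side, the bromo-bearing carbon at carbon path is favoured over the bromo-bearing carbon at oxygen path, of the paths computed. On the size of the separation, the blind forecast of 2.0 kcal/mol for the gap by which the bromo-bearing carbon at oxygen path would lie below the other, both barriers taken in electronic energy above the separated molecules at ωB97M-V/def2-TZVP//B3LYP-D3(BJ)/def2-SVP in the gas phase, came out 6.4 kcal/mol too large.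

A sceptic still wants to see the transition states themselves. Each holds a ring of five reacting atoms, and the open question is how far its two new bonds have come. By bond order is meant the Wiberg bond order in the IAO basis, at B3LYP-D3(BJ)/def2-SVP. Take C1-C7 and O4-C6. C1-C7 has covered 28% of the way to its product bond order at the transition state of the bromo-bearing carbon at carbon path, and O4-C6 has covered 27% of the way to its product bond order. Now the other pairing, C1-C6 and O4-C7. C1-C6 has covered 29% of the way to its product bond order at the transition state of the bromo-bearing carbon at oxygen path, and O4-C7 has covered 28% of the way to its product bond order. Does this second pair of bonds differ in timing? C1-C6 and O4-C7 are about equally far along at the transition state of the bromo-bearing carbon at oxygen path.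

Where do these saddle points stand on the way from the separated partners to the rings? The transition state is early in both paths. Can the progress of the bonds tell the two apart? The two paths are about the same in the mean share of their change in bond order that the two forming bonds have made and the synchronicity, all at the transition state.

Two checks remain. What of the two rings themselves, measured against their starting molecules? In the calculation, the reaction energy in electronic energy between the separate, relaxed molecules of the two sides at ωB97M-V/def2-TZVP//B3LYP-D3(BJ)/def2-SVP in the gas phase on the bromo-bearing carbon at carbon path, -54.6 kcal/mol, is lower than that on the bromo-bearing carbon at oxygen path, -50.9 kcal/mol. And does the order of the barriers survive a change to the method that supplied the geometries? The barrier in electronic energy above the separated molecules at B3LYP-D3(BJ)/def2-SVP in the gas phase on the bromo-bearing carbon at oxygen path, 17.3 kcal/mol, is higher than that on the bromo-bearing carbon at carbon path, 13.2 kcal/mol.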